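`CC[N+:1](=[CH2:8])[O-:5].CC(C)/[CH:6]=[CH:9]\C`

Notes to self, drawing first. One partner has three heavy atoms in a row: C8, a methylene end, double-bonded to N1, and O5 on N1. N1 also carries an ethyl group. The drawing gives N1 the plus charge and O5 the minus charge. The other partner is an alkene: C6 carries an isopropyl group, C9 carries a methyl group, and each keeps one hydrogen. These two groups are drawn on the same side of the double bond.

The whole step as drawn: `CC[N+:1](=[CH2:8])[O-:5].CC(C)/[CH:6]=[CH:9]\C>>CC[N:1]1[CH2:8][C@@H:6](C(C)C)[C@@H:9](C)[O:5]1`

As drawn, from left to right, this step is a 1,3-dipolar cycloaddition of a nitrone to an alkene.

Now read the new connections off the product. C8 is bonded to C6 there and O5 is bonded to C9, so two bonds form: C8-C6 and O5-C9. C8-N1 drops to a single bond, and C6-C9 drops to a single bond. The product is a five-membered ring with nitrogen and oxygen next to each other. Nitrogen keeps the ethyl group, the isopropyl group sits on the carbon next to the methylene carbon, and the methyl group sits on the carbon bonded to oxygen. The charges of the drawing are gone. The transition state on this path is endo, with methyl as the reference group on the alkene.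

On to the path itself. Bond orders are Wiberg bond orders in the IAO basis. What follows is electronic energy at B3LYP-D3(BJ)/def2-SVP in the gas phase, with each barrier counted from the complex of the two partners, wherever nothing else is named. The path runs in one stage.

Look at C8 and C6, and at O5 and C9. 4% into the stretch of the path in which the bonds change, the electronic energy at B3LYP-D3(BJ)/def2-SVP in the gas phase stands at 5.9 kcal/mol above the complex of the two partners; C8-C6 is 2.74 Å long (bond order 0.06), O5-C9 is 2.54 Å long (0.06).

Where does the transition state lie? The transition state is reached at 49% of the stretch of the path in which the bonds change.

How far have the forming bonds come there? At the transition state the two forming bonds stand, on average, at 39% of their change in bond order; under 40% counts as early and over 60% as late, so it is early; the per cent of the stretch measures something else, the place on the way.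

How high is the climb? The calculation finds a barrier that comes to 16.3 kcal/mol in electronic energy above the complex of the two partners at B3LYP-D3(BJ)/def2-SVP in the gas phase. Beside it stands a barrier that comes to 20.2 kcal/mol in electronic energy above the complex of the two partners at ωB97M-V/def2-TZVP//B3LYP-D3(BJ)/def2-SVP in the gas phase.

Back to C8, C6, O5 and C9 at the saddle point. 49% into the stretch of the path in which the bonds change, the electronic energy at B3LYP-D3(BJ)/def2-SVP in the gas phase stands at 16.3 kcal/mol above the complex of the two partners; C8-C6 is 2.17 Å long (bond order 0.41), O5-C9 is 2.12 Å long (0.34).

From the point at 49% of that stretch the energy has 37.1 kcal/mol yet to fall to the minimum at the product end of the path. The step has a -20.8 kcal/mol reaction energy in electronic energy between the minima at the two ends of the path at B3LYP-D3(BJ)/def2-SVP in the gas phase.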